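Student: Which bonds change in this step, and what stands on each side of it?

Tutor: Start with the groups in the drawing, `CC(C)O[C:3]1=[CH:6][C@H:4]2O[C@@H:9]1[CH:8]=[CH:7]2>>CC(C)O[c:3]1[cH:6][cH:4]o[cH:9]1.[CH:7]#[CH:8]`. The isopropoxy group sits on C3, which is bonded to the reacting atom C9, while C6, bonded to the reacting atom C4, carries one hydrogen. As drawn, from left to right, this step is a retro-Diels-Alder loss of an alkyne from a 7-oxanorbornadiene to a furan.

The reactant is a bicycle. C4 and C9 are its two bridgeheads, each with one hydrogen, and an oxygen atom bridges them. One carbon bridge runs through C6 and C3, the other through C7 and C8, and each of these holds a double bond. C7 and C8 carry one hydrogen each. On the product side stand two separate molecules, the furan `CC(C)O[c:3]1[cH:6][cH:4]o[cH:9]1` and acetylene `[CH:7]#[CH:8]`. The furan is a five-membered ring with the bridging oxygen in it. Two bonds are gone on the product side, C4-C7 and C9-C8, and no bond is new between atoms that were apart in the reactant. C8-C7, a double bond in the reactant, is a triple bond in acetylene. Written with alternating bonds, the furan has C4-C6 and C3-C9 as double bonds, and C6-C3 drops to a single bond.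

The geometries come from B3LYP-D3(BJ)/def2-SVP and stay the same at both levels; the energies are electronic, in the gas phase; each reaction energy is taken between the separate, relaxed molecules of the two sides. For this step the calculation gives a reaction energy of 16.5 kcal/mol at M06-2X/def2-TZVP and of 20.4 kcal/mol at ωB97M-V/def2-TZVP: the reaction energy shifts by +3.9 kcal/mol. For this class (242 counted steps), the median shift is +4.5 kcal/mol and eight of ten fall between +3.7 kcal/mol and +5.5 kcal/mol; among those counted, this step lies inside that span. As to a further step of the class, the class's rule gives that step's reaction energy at ωB97M-V/def2-TZVP as the one at M06-2X/def2-TZVP plus 4.5 kcal/mol, usually to within 1.0 kcal/mol (how far that span reaches from its median); what the margin covers is the shift's spread among the counted steps, not the error of either level. On this step: 16.5 kcal/mol plus 4.5 kcal/mol gives 21.0 kcal/mol, against 20.4 kcal/mol at ωB97M-V/def2-TZVP, a gap of 0.6 kcal/mol, inside the margin.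

How often such an estimate holds was counted on some computed cases of the class; for further cases it may hold less often.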